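Question: for the rearrangement `C=[C:7](C/[N:9]=[CH:5]/N)[N:3](C)C>>C=[C:7]1C[N:9]1[CH:5](N)[N:3](C)C`, what does a reader of the bare structures foresee for the barrier, for the two bonds of N3 and for the position of the transition state, and what does the calculation give?

The forecaster pictured the dimethylamino nitrogen N3 as walking from one carbon to the other across the N9 bridge. The drawn structures say what has to happen. In `C=[C:7](C/[N:9]=[CH:5]/N)[N:3](C)C` N3 sits on C7, the carbon that also carries the terminal methylene group. N9 is doubly bonded to C5, and C5 bears the primary amino group. In `C=[C:7]1C[N:9]1[CH:5](N)[N:3](C)C` N9 is joined to C7, so a three-membered ring of C7, the methylene carbon and N9 is closed. N3 now stands on C5. In labels: N3-C5 forms, C7-N9 forms, N3-C7 breaks, and C5-N9 drops to a single bond. The reacting atoms N3, C5, N9 and C7 make up a ring of four atoms at the transition state.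

The forecaster reasoned that C7 would have to shed N3 while N9 attacks it. It reasoned that C5 would take up N3 as N9 gives up its double bond. The forecaster judged the small ring with its exocyclic double bond to be a costly product, and it thought the new centre at C5 would bring no compensation. The step was therefore expected to cost energy overall. The forecaster argued that a pinched arrangement of four atoms, with the small ring already closing, should demand a considerable climb. For the geometry, N3 was expected to hang roughly midway between the carbon it leaves and the carbon it joins. The forecaster assumed that the new bond would trail the departure slightly, so that the forming bond should be the longer of the two. Since the product was thought to be costly, the forecaster concluded that the transition state should look like the product.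

Now the geometry of the saddle point, starting with the bond that N3 makes. The optimised structure has an N3-C5 distance of 1.57 Å at the transition state, against an N3-C5 distance of 1.45 Å at the product end of the path. The blind forecast of 2.05 Å for N3-C5 at the transition state is 0.48 Å longer than the calculated value. The bond that N3 gives up comes next: it starts from an N3-C7 distance of 1.39 Å at the reactant end of the path, and the saddle point shows an N3-C7 distance of 1.80 Å at the transition state. The forecast of 1.95 Å for N3-C7 is 0.15 Å longer than the calculated value and counts as a hit. But the guess that the forming bond would trail and be the longer of the two does not hold: N3-C5 is the shorter. The ring-closing contact completes the set, and N3-C7 at the transition state, 1.80 Å, is longer than C7-N9, 1.75 Å.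

How high is the climb? A convention is needed for the energies: the level is ωB97M-V/def2-TZVP//B3LYP-D3(BJ)/def2-SVP in the gas phase and the energies are given in electronic energy, unless something else is named; a barrier is counted from the minimum at the reactant end of the path. The calculation finds a barrier of 77.1 kcal/mol in electronic energy above the minimum at the reactant end of the path at ωB97M-V/def2-TZVP//B3LYP-D3(BJ)/def2-SVP in the gas phase. On that height, the blind forecast of 40.0 kcal/mol for the barrier in electronic energy above the minimum at the reactant end of the path at ωB97M-V/def2-TZVP//B3LYP-D3(BJ)/def2-SVP in the gas phase lies 37.1 kcal/mol under the calculated value. Across the whole step the computed result is a reaction energy of 30.1 kcal/mol in electronic energy between the minima at the two ends of the path at ωB97M-V/def2-TZVP//B3LYP-D3(BJ)/def2-SVP in the gas phase.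

Where on the path does the saddle point stand? For this question the charges are IAO charges and the bond orders are of Wiberg's kind, in the IAO basis, at B3LYP-D3(BJ)/def2-SVP. Bond by bond, N3-C5 has covered 81% of the way to its product bond order at the transition state, and C7-N9 has covered 56% of the way to its product bond order. For the breaking bond, N3-C7 has covered 53% of the way to its product bond order. Over the set, the three forming and breaking bonds have made 63% of their change in bond order on average. As to the course of the change, along the path the bonds change in one stage. The blind forecast that the transition state would be late holds: the transition state is late.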